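The bonds at stake are read from `N#CC[N:9]=[N+:2]=[N-:4].CO[C:5]#[CH:1]>>CO[c:5]1[n:9](CC#N)[n:2][n:4][cH:1]1`: N9-C5 and N4-C1 have to be made, and no bond has to be broken outright. As drawn, from left to right, this step is a 1,3-dipolar cycloaddition of an azide to an alkyne. The azide is `N#CC[N:9]=[N+:2]=[N-:4]`, a chain of three nitrogens, N9, N2 and N4, in which N2 carries the formal positive charge and N4 the formal negative charge. N9 is the substituted end of that chain: it bears a methylene carbon, and the methylene carbon bears a cyano group. N4 is the free end and bears no substituent. The alkyne is `[CH:1]#[C:5]OC`. Its carbon C5 bears a methoxy group through oxygen, and its carbon C1 bears a hydrogen atom. The pairing of the ends is specific: the substituted nitrogen N9 bonds to the methoxy-bearing carbon C5, and the free nitrogen N4 bonds to the hydrogen-bearing carbon C1. Three further bonds join the same atoms on both sides of the arrow and change in order: N9-N2 and N2-N4, drawn as double bonds in the azide, and C5-C1, drawn as a triple bond in the alkyne. At the saddle point the five reacting atoms form a ring. The product `CO[c:5]1[cH:1][n:4][n:2][n:9]1CC#N` has a new five-membered ring of three nitrogens and two carbons, closed by N9-C5 and N4-C1. In it N9 bears the methylene carbon with its cyano group, C5 the methoxy group and C1 its hydrogen, and the formal charges of the azide are gone. Both barriers are electronic energies in the gas phase, counted from the separated molecules, on geometries from B3LYP-D3(BJ)/def2-SVP. Between B3LYP/def2-SVP and B3LYP-D3(BJ)/def2-SVP this step's barrier moves by -5.1 kcal/mol: from 16.5 kcal/mol to 11.4 kcal/mol. The class's own record, 131 steps computed alike: a median move of -6.6 kcal/mol, eight of ten from -8.0 kcal/mol to -5.2 kcal/mol: this step lies over the upper end of that span. The barrier at B3LYP/def2-SVP with the class's median added came within 1.4 kcal/mol of the barrier at B3LYP-D3(BJ)/def2-SVP in eight of ten or more of these steps: allow for as much on a next step of the class. This step's own sum, 9.9 kcal/mol, misses its barrier at B3LYP-D3(BJ)/def2-SVP by 1.5 kcal/mol: more than the allowance; taken as it is, the barrier at B3LYP/def2-SVP misses that at B3LYP-D3(BJ)/def2-SVP by 5.1 kcal/mol; this step is one of the 131 steps counted.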